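`CC(C)C/[C:3](=[CH:5]/[O:7][C:4](C)=O)[C:9](C)=[O:8]>>CC(C)C/[C:3]([CH:5]=[O:7])=[C:9](\C)[O:8][C:4](C)=O`

`C[C:4](=O)[O:7]/[CH:5]=[C:3](/C1CCCC1)[C:9](C)=[O:8]>>C[C:4](=O)[O:8]/[C:9](C)=[C:3](/C1CCCC1)[CH:5]=[O:7]`

One class holds both reactions shown: taken from left to right as drawn, either one is a 1,5-shift of an acyl group between the two oxygens of an enol ester of a 1,3-dicarbonyl compound.

The one change between the two structures is the group on C3: isobutyl in the isobutyl member, cyclopentyl in the cyclopentyl member. On the left-hand side of each reaction stands an enol acetate with a ketone beside it. C4, the acetyl carbon, is bonded to O7, and O7 to C5, the alkene carbon that is double-bonded to C3. C3 also carries the ketone carbon C9, which has O8 as its carbonyl oxygen and a methyl group. On the right-hand side stand an aldehyde and a new enol acetate: C5 and O7 make up the aldehyde, and C9 carries the acetyl group through O8. The same bonds change in both members. O8-C4 forms and O7-C4 breaks. C5-O7 rises to a double bond, and C9-C3 rises to a double bond. O8-C9 drops to a single bond, and C3-C5 drops to a single bond. The changed group is bonded directly to C3 on both sides, through a methylene carbon in the isobutyl member and through a carbon of the five-membered ring in the cyclopentyl member. C3 is itself an atom whose bonds change.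

Reactants and products keep the structures optimised at B3LYP-D3(BJ)/def2-SVP, at whichever level their energy is computed; right-hand side less left-hand side, taken between the reactant and the product, each at its lowest located minimum: that is either member's reaction energy; a difference of 1.0 kcal/mol or less is too close to call; above that, the lower reaction energy is the more negative or less positive one; only the level changes; the reaction energies stay electronic and in the gas phase.

At B3LYP-D3(BJ)/def2-SVP, 3.1 kcal/mol is computed as the reaction energy of the isobutyl member, 5.5 kcal/mol as that of the cyclopentyl member; the isobutyl member's reaction energy is the lower of the two, by 2.4 kcal/mol.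

The isobutyl member's reaction energy at ωB97M-V/def2-TZVP amounts to 3.5 kcal/mol, the cyclopentyl member's to 4.9 kcal/mol; the two differ by 1.4 kcal/mol, with the isobutyl member the lower.

The difference, the cyclopentyl member's reaction energy less the isobutyl member's, is what a formal exchange would cost or give: the cyclopentyl member's reaction forwards together with the isobutyl member's backwards.

As the level changes, the isobutyl member's reaction energy shifts by +0.4 kcal/mol, the cyclopentyl member's by -0.6 kcal/mol; that takes the difference from +2.4 kcal/mol to +1.4 kcal/mol: a change of 1.0 kcal/mol.

For 310 pairs from 234 reactions of the class, a pair's difference changes by a median of 0.3 kcal/mol, against 0.3 kcal/mol for a reaction energy alone, both as sizes; in eight pairs out of ten the change is 0.8 kcal/mol or less; ranking is possible at B3LYP-D3(BJ)/def2-SVP for 83 pairs: at ωB97M-V/def2-TZVP the ranking comes out the same in 56, opposite in none, too close to call in 27; that count includes this pair.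

On a further pair from this class, estimate the difference at ωB97M-V/def2-TZVP by the one at B3LYP-D3(BJ)/def2-SVP; eight times out of ten the two lie within 0.8 kcal/mol; the ranking is kept in 56 of 83 ranked pairs; single reaction energies are shifted no more than differences in this class: 0.3 kcal/mol against 0.3 kcal/mol in the median; the accuracy of either level is not what these counts test.

The rule, applied to this pair, misses by 1.0 kcal/mol, outside the 0.8 kcal/mol allowed; the ranking is the same both times: the isobutyl member lies lower at B3LYP-D3(BJ)/def2-SVP and at ωB97M-V/def2-TZVP.

How often such an estimate holds was counted on some computed cases of the class; for further cases it may hold less often.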